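`Br[C:9]([CH:7]=[CH2:5])=[CH2:6].FC(F)[CH:8]=[O:3]`

You asked: what happens to the barrier and the transition state of this ring closure when the bromine on C9 is replaced by a methoxy group?

Let us begin with the drawing, `Br[C:9]([CH:7]=[CH2:5])=[CH2:6].FC(F)[CH:8]=[O:3]>>FC(F)[C@@H:8]1[CH2:6][C:9](Br)=[CH:7][CH2:5][O:3]1`. The bromine stands on C9, an inner carbon of the diene, and C9 gains no new bond itself. Right beside it lies C6, which forms the new bond to C8, the aldehyde carbon that carries the difluoromethyl group. At the other end of the chain, past C7, lies C5, which forms the new bond to O3. These two closures give the product a ring of six atoms. In that product C9-C7 rises to a double bond, while C6-C9, C7-C5 and C8-O3 each drop to a single bond. The methoxy member is the same reaction with a different diene, `[CH2:5]=[CH:7][C:9](=[CH2:6])OC`, its group on the same C9.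

From the structures alone the forecaster reasoned that the difluoromethyl group would leave the aldehyde strongly electron-poor, and that the diene would act as the nucleophile. It reasoned that the methoxy group would donate through its lone pair and raise the density at C6. It judged bromine a feeble donor that would do little for C6. The forecaster expected the methoxy member to have the lower barrier and guessed the size of the gap as well.

Energies are given in electronic energy at ωB97M-V/def2-TZVP//B3LYP-D3(BJ)/def2-SVP in the gas phase and a barrier is counted from the separated molecules, unless something else is named. The blind forecast that the methoxy member would have the lower barrier holds: the barrier in electronic energy above the separated molecules at ωB97M-V/def2-TZVP//B3LYP-D3(BJ)/def2-SVP in the gas phase for the bromo member, 19.0 kcal/mol, is higher than that for the methoxy member, 15.7 kcal/mol. For the size of the gap, the blind forecast of 5.0 kcal/mol for the gap by which the methoxy member would lie below the other, both barriers taken in electronic energy above the separated molecules at ωB97M-V/def2-TZVP//B3LYP-D3(BJ)/def2-SVP in the gas phase, came out 1.7 kcal/mol too large, which counts as a hit. Between the two members, the barrier in electronic energy above the separated molecules at ωB97M-V/def2-TZVP//B3LYP-D3(BJ)/def2-SVP in the gas phase of the methoxy member lies 3.3 kcal/mol below that of the bromo member.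

The bond orders are of Wiberg's kind, in the IAO basis, at B3LYP-D3(BJ)/def2-SVP. Now take the bond beside the group, C6-C8. Looking at its length, C6-C8 at the transition state of the bromo member, 2.02 Å, is longer than that bond at the transition state of the methoxy member, 1.91 Å. Its bond order comes next: the share of its change in bond order that C6-C8 has made at the transition state of the methoxy member, 54%, is larger than that at the transition state of the bromo member, 47%.

Then comes C5-O3, the bond to the oxygen. In bond order, the share of its change in bond order that C5-O3 has made at the transition state of the methoxy member, 24%, is smaller than that at the transition state of the bromo member, 31%. In distance, C5-O3 at the transition state of the methoxy member, 2.26 Å, is longer than that bond at the transition state of the bromo member, 2.11 Å. Inside each member, at the transition state of the bromo member, C6-C8 is further along than C5-O3, and C6-C8 is further along than C5-O3 at the transition state of the methoxy member. Along the path, the transition state is early in both members. At the end of the step, the reaction energy in electronic energy between the separate, relaxed molecules of the two sides at ωB97M-V/def2-TZVP//B3LYP-D3(BJ)/def2-SVP in the gas phase for the bromo member, -34.7 kcal/mol, and that for the methoxy member, -34.4 kcal/mol, are about the same.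

Does the C5-O3 distance at the transition state go along with the barrier in this pair?

In this pair the lower barrier in electronic energy above the separated molecules at ωB97M-V/def2-TZVP//B3LYP-D3(BJ)/def2-SVP in the gas phase goes with the longer C5-O3 distance at the transition state.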